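Bonds to be made and broken come first, and the labels in the drawn step name them: `O=[N+]([O-])c1ccc([C:3]([CH:2]=[CH2:7])=[N+:8]=[N-:9])cc1>>O=[N+]([O-])c1ccc([C:3]2=[CH:2][CH2:7][N:9]=[N:8]2)cc1`. The step drawn here, read from left to right, is a 1,5-electrocyclisation of a vinyldiazo compound to a 3H-pyrazole. One bond has to be made, C7-N9, and the drawn structures show no bond broken outright. C2-C3 rises to a double bond, and C7-C2 and C3-N8 drop to single bonds. N8-N9 is drawn as a double bond on both sides of the arrow. The reactant `[CH2:7]=[CH:2][C:3](=[N+:8]=[N-:9])c1ccc([N+](=O)[O-])cc1` holds an open chain of five atoms, C7, C2, C3, N8 and N9, and a para-nitrophenyl ring hangs on C3. C7 is a methylene end: it bears two hydrogens and a double bond to C2. C2 bears one hydrogen and links the vinyl group to C3. C3 is the diazo carbon; it bears no hydrogen, and its three partners are C2, N8 and the aryl ring. N8 is the middle nitrogen of the diazo group and carries the formal positive charge. N9 is the terminal nitrogen, carries the formal negative charge and has N8 as its one partner. The nitro group stands para to C3 and is drawn alike on both sides of the arrow. No hydrogen changes its place in this step. The product `O=[N+]([O-])c1ccc([C:3]2=[CH:2][CH2:7][N:9]=[N:8]2)cc1` holds a new five-membered ring, closed by C7-N9, with one carbon-carbon double bond and one nitrogen-nitrogen double bond; the formal charges of the diazo group are gone, C7 is a ring methylene between C2 and N9, and the aryl ring stays on C3. B3LYP-D3(BJ)/def2-SVP, gas phase, for energies, geometries and harmonic frequencies alike; in this class one molecule passes through the saddle point, and both barriers count from the reactant at its lowest located minimum. Vibrations keep half a quantum each even at absolute zero: the zero-point energy; its change on the way to the saddle point goes into the barrier. A correction of -0.8 kcal/mol leads from 24.2 kcal/mol in electronic energy to 23.4 kcal/mol with zero-point energy. 57 reactions of the class are counted: their median correction is -1.0 kcal/mol, and four of five run from -1.2 kcal/mol to -0.8 kcal/mol. Among these reactions a correction of -1.0 kcal/mol brought the electronic barrier to the one with zero-point energy, within a margin of 0.2 kcal/mol, in at least four cases in five. For this reaction the median correction gives 23.2 kcal/mol, the computed barrier 23.4 kcal/mol: a gap of 0.2 kcal/mol, inside the margin.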